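`C1CC1[NH2+:5][BH3-:4].CC(C)[N:3]=[CH2:7]>>C1CC1[NH:5][BH2:4].CC(C)[NH:3][CH3:7]`

`C1CC1[NH2+:5][BH3-:4].N#CC[N:3]=[CH2:7]>>C1CC1[NH:5][BH2:4].N#CC[NH:3][CH3:7]`

Read from left to right, both reactions drawn here are of one class: each is a transfer of two hydrogens from an amine borane to an imine.

What stays the same in both reactions is the amine borane: N5 carries a cyclopropyl ring, two hydrogens, H5 among them, and B4, which carries three hydrogens, H4 among them. As drawn, N5 bears a formal positive charge and B4 a formal negative one. The partner in each case is an imine whose methylene end, C7, is double-bonded to N3. In the isopropyl member and the cyanomethyl member alike, the bonds H5-N3 and H4-C7 form, and the bonds H5-N5 and B4-H4 break; C7-N3 drops to a single bond. The one group that is changed stands on N3, an atom where a new bond forms. In the isopropyl member it is an isopropyl group, attached through its central carbon, which bears two methyl groups. In the cyanomethyl member it is a cyanomethyl group, in which a methylene carbon separates N3 from the cyano group. Both members give the same boron product, `[BH2:4][NH:5]C1CC1`, in which N5 keeps its ring and one hydrogen and B4 keeps two hydrogens, neither atom with a formal charge. The other product is a secondary amine, `[CH3:7][NH:3]C(C)C` for the isopropyl member and `[CH3:7][NH:3]CC#N` for the cyanomethyl member: N3 bears the former H5, C7 has become a methyl group, and the varied group stays in place.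

Gaps of 1.0 kcal/mol or less are left uncalled; the geometries come from B3LYP-D3(BJ)/def2-SVP for both levels; both members' barriers are counted from the separated molecules; the barriers are given in electronic energy, in the gas phase.

At M06-2X/def2-TZVP the calculation gives 11.4 kcal/mol for the isopropyl member and 5.6 kcal/mol for the cyanomethyl member: the cyanomethyl member has the lower barrier, by 5.8 kcal/mol.

At ωB97M-V/def2-TZVP, the isopropyl member has a barrier of 13.1 kcal/mol and the cyanomethyl member one of 7.4 kcal/mol, a gap of 5.7 kcal/mol with the cyanomethyl member as the lower.

Set against M06-2X/def2-TZVP, ωB97M-V/def2-TZVP moves the isopropyl member's barrier by +1.7 kcal/mol and the cyanomethyl member's by +1.8 kcal/mol; the cyanomethyl member's barrier less the isopropyl member's makes a gap of -5.8 kcal/mol before the change and of -5.7 kcal/mol after, a move of 0.1 kcal/mol.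

With 148 pairs of 122 reactions of this class counted, the sizes of the moves have these medians: 1.8 kcal/mol for a barrier, 0.3 kcal/mol for a gap; for eight of ten gaps the move is 0.6 kcal/mol or less; among the 90 pairs with a called gap at M06-2X/def2-TZVP the order is the same at ωB97M-V/def2-TZVP for 80, the other way round for none and too close to call for 10; this pair is among those counted.

Turning to a further pair of the class, carry the gap over from M06-2X/def2-TZVP to ωB97M-V/def2-TZVP unchanged and allow 0.6 kcal/mol, which covers eight cases of ten; a barrier by itself moves by 1.8 kcal/mol in the median, at least twice as far as a gap (0.3 kcal/mol); the 0.6 kcal/mol comes from the spread of the gaps' moves and says nothing of the error of either level.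

Worked on this pair: a move of 0.1 kcal/mol, within the allowance of 0.6 kcal/mol; the order of the two holds, with the cyanomethyl member the lower at M06-2X/def2-TZVP as at ωB97M-V/def2-TZVP.

How often such an estimate holds was counted on some computed cases of the class; for further cases it may hold less often.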